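Take the step `C[C:6]#[N+:7][N-:8][CH:1]=[O:3]>>C[c:6]1[n:7][n:8][cH:1][o:3]1` and read off what sits around its reacting atoms. A methyl group stands on C6, and C6 is triply bonded to N7. N8 carries a formyl group, made up of C1, its one hydrogen and O3.

As drawn, from left to right, this step is a ring closure of an N-acyl nitrile imine to a 1,3,4-oxadiazole.

What is the reactant, then? It is an open chain of five atoms, running C6, N7, N8, C1, O3, with the methyl carbon on its C6 end. Where are the formal charges? N7 bears the positive one and N8 the negative one, and these two atoms are neighbours. C6 has two neighbours as drawn, the methyl carbon and N7. O3 has a single neighbour, C1, joined to it by a double bond.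

Which bond is new? There is one: C6-O3 forms, and it joins the two ends of the chain. Which bonds change their order? C6-N7 drops from a triple to a double bond. N8-C1, drawn single in the reactant, rises to a double bond. C1-O3 drops to a single bond.

And what is new in the product? A ring of five atoms has closed. O3 now stands between two carbons, C6 has three neighbours and keeps its methyl group, C1 keeps its hydrogen, and the two formal charges are gone.

Electronic energies in the gas phase, barriers from the reactant at its lowest located minimum; both levels on geometries from B3LYP-D3(BJ)/def2-SVP.

Between B3LYP-D3(BJ)/def2-SVP and B3LYP-D3(BJ)/def2-TZVP this step's barrier moves by -0.7 kcal/mol: from 7.0 kcal/mol to 6.3 kcal/mol.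

Its class, 97 steps computed alike, has a median of -0.2 kcal/mol for that change, with eight of ten from -0.9 kcal/mol to -0.1 kcal/mol: this step lies inside that span.

A small median move, -0.2 kcal/mol: what counts on a next step of this class computed alike is the allowance, 0.7 kcal/mol around the barrier at B3LYP-D3(BJ)/def2-SVP with the median added: it held in eight of ten or more of these steps.

On this step itself 7.0 kcal/mol with the median added gives 6.8 kcal/mol, 0.5 kcal/mol from the 6.3 kcal/mol at B3LYP-D3(BJ)/def2-TZVP: within that allowance; without the median added the miss is 0.7 kcal/mol; this step is itself among the 97 steps counted.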